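A: The step as drawn: `O=C(C(F)(F)F)/[CH:6]=[CH:9]/[O:1][CH2:8][C:3]#[CH:2]>>O=C(C(F)(F)F)[C@@H:6]([CH:2]=[C:3]=[CH2:8])[CH:9]=[O:1]`. The forecaster reasoned that the six atoms from C6 round to C2 would form one cyclic array.

B: Before the reasoning goes further, what can anyone read off the drawing?

A: C6 carries the trifluoroacetyl group and is double-bonded to C9. C9 bears O1, and O1 bears C8. C8 is joined to C3, and C3 is triple-bonded to C2. Across the step C6-C2 forms and O1-C8 breaks. C9-O1 rises to a double bond and C6-C9 drops to a single bond. C8-C3 rises to a double bond, C3-C2 drops to a double bond, and the product carries an aldehyde and an allene.

A: As drawn, from left to right, this step is a propargyl Claisen-type [3,3]-sigmatropic rearrangement to an allene.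

B: What did the forecaster make of the trifluoroacetyl group?

A: The forecaster argued that the ether oxygen as donor and that group as acceptor would polarise the double bond. It reasoned that this pairing should lower the barrier relative to the same skeleton without the acceptor. The s-cis arrangement should keep the carbonyl conjugated and let it stabilise the developing charge. The forecaster concluded that the free-energy barrier would stand somewhat below that of the unsubstituted case.

B: And the geometry of the saddle point?

A: The forecaster pictured a stretched O1-C8 beside a C6-C2 that would still be long. It reasoned that an alkyne terminus was less willing to bend, so the forming bond should be particularly long. Overall it expected a transition state roughly midway along the reaction coordinate.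

B: Then to the calculation. How are its energies counted?

A: Barriers are counted from the reactant at its lowest located minimum; unless something else is named they are given in free energy (low modes after Grimme, 1 M), in the gas phase, at ωB97M-V/def2-TZVP//B3LYP-D3(BJ)/def2-SVP.

B: Where do the two ends of the step stand?

A: For the whole step the calculation has a reaction energy of -13.9 kcal/mol in free energy (low modes after Grimme, 1 M) between the separate, relaxed molecules of the two sides at ωB97M-V/def2-TZVP//B3LYP-D3(BJ)/def2-SVP in the gas phase.

B: Does a continuum medium move the climb?

A: Going from the gas phase to the SMD (solvation model based on density) continuum model of acetonitrile at B3LYP-D3(BJ)/def2-SVP, in electronic energy, moves the barrier, counted from the reactant at its lowest located minimum, by 0.8 kcal/mol, which counts as about the same. Going from the gas phase to the SMD (solvation model based on density) continuum model of toluene at B3LYP-D3(BJ)/def2-SVP, in electronic energy, moves the barrier, counted from the reactant at its lowest located minimum, by 0.2 kcal/mol, which counts as about the same.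

B: And the height of the climb itself, across the functionals?

A: On the geometries optimised at B3LYP-D3(BJ)/def2-SVP, the saddle point's and those of the minima on both sides, the barrier in free energy (low modes after Grimme, 1 M) above the reactant at its lowest located minimum in the gas phase comes to 28.8 kcal/mol at B3LYP-D3(BJ)/def2-SVP, 28.2 kcal/mol at B3LYP-D3(BJ)/def2-TZVP, 31.3 kcal/mol at PBE0-D3(BJ)/def2-SVP, 35.3 kcal/mol at ωB97X-D/def2-TZVP and 34.6 kcal/mol at ωB97M-V/def2-TZVP. The blind forecast of 25.0 kcal/mol for the barrier in free energy (low modes after Grimme, 1 M) above the reactant at its lowest located minimum at ωB97M-V/def2-TZVP//B3LYP-D3(BJ)/def2-SVP in the gas phase was 9.6 kcal/mol too low.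

B: Now the new bond. What are its distances?

A: The optimised structures have C6-C2 at 2.25 Å at the transition state, and then C6-C2 at 1.53 Å at the product end of the path. The blind forecast of 2.25 Å for C6-C2 at the transition state was exactly right, which counts as a hit.

B: And the bond that is lost?

A: Its distances are O1-C8 at 1.43 Å at the reactant end of the path, and then O1-C8 at 1.90 Å at the transition state. The forecast of 1.95 Å for O1-C8 was 0.05 Å too long, which counts as a hit.

B: Does anything stop on the way?

A: The path runs in one stage.

B: What do the electrons do at the saddle point?

A: The charges are IAO charges and the bond orders are of Wiberg's kind, in the IAO basis, at B3LYP-D3(BJ)/def2-SVP. The two reacting bonds stand at C6-C2 with a bond order of 0.30 at the transition state and O1-C8 with a bond order of 0.43. Around the ring the calculation has C9-O1 with a bond order of 1.47 and C6-C9 with a bond order of 1.37. The propargyl arm shows C8-C3 with a bond order of 1.40 and C3-C2 with a bond order of 2.44.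

B: And the charges at the two ends of the breaking bond?

A: The oxygen has -0.28 e on O1 at the reactant end of the path, and then -0.38 e on O1 at the transition state. The methylene carbon has -0.06 e on C8 at the reactant end of the path, and then -0.12 e on C8 at the transition state.

B: At the two ends of the new bond?

A: The vinyl carbon has -0.31 e on C6 at the reactant end of the path, and then -0.25 e on C6 at the transition state. The alkyne end has -0.18 e on C2 at the reactant end of the path, and then -0.14 e on C2 at the transition state.

B: How do the two reacting bonds compare?

A: At the transition state, C6-C2 is less advanced than O1-C8. For the pair the calculation has a synchronicity of 0.74 at the transition state.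

B: How far has each one come?

A: C6-C2 has made 31% of its change in bond order at the transition state, and O1-C8 has made 53% of its change in bond order. On average the two forming and breaking bonds stand at 42% of their change in bond order. The blind forecast that the transition state would be central holds: the saddle point is central.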